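How high is the barrier to turning the amide in each of these two molecules? Look first at compound P, `C1CN(C(=O)[C@H:6]1[C:1]([N:3]1[CH2:2][C@@H]([C@@H](C)C[CH2:4]1)N(c1ncnc2c1cc[nH]2)C)=[O:5])Cc1ccccc1`, and then at compound Q, `c1(ccc(S(=O)(N2CCN([C@@H:11]([C:8](=[O:9])[N:7]3[CH2:10]c4c(C[CH2:12]3)cccn4)C)CC2)=O)cc1)C(C)(C)C`. In each the step is a turn around the bond from carbon to nitrogen in a tertiary amide. At the moving part the drawings share a good deal: the amide nitrogen is a member of a six-membered ring, both of its ring neighbours are methylene carbons, and the carbonyl carbon carries a branched carbon, C6 in compound P and C11 in compound Q. The coordinates and energies were computed with the neural network potential OrbMol v2. The differences start one bond out. In compound P the ring around N3 is a saturated piperidine; C4 leads to a plain methylene, and C2 leads to the ring carbon holding the methylamino link to the pyrrolopyrimidine. C6 belongs to a five-membered lactam, whose nitrogen carries a benzyl group. In compound Q the ring around N7 is fused to a pyridine; C10 stands directly on the pyridine ring, and C12 reaches it through a further methylene. C11 sits in an open chain, with a methyl group and a piperazine nitrogen on it.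

Take compound P through its turn. Before the turn C4 of compound P stands on the side of O5, and after the turn C2 does. The torsion angle O5-C1-N3-C4 of compound P moves from about 5° through 59° at the transition state to about -175°. Before the turn the torsion angle O5-C1-N3-C2 of compound P is about -175°, at the transition state -69°, after the turn about 10°. At the saddle point both groups on N3 of compound P lean toward O5, one on each face of the carbonyl plane. C1-N3 of compound P moves from 1.36 Å through 1.44 Å at the saddle to 1.36 Å. At the transition state the total of the bond angles around N3 of compound P comes to about 335°; it is 360° before the turn and 359° after the turn. At the saddle point C1-O5 of compound P comes to 1.20 Å; it is 1.22 Å before the turn and 1.22 Å after the turn. C1-C6 of compound P moves from 1.52 Å through 1.51 Å at the saddle to 1.53 Å.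

Now follow compound Q, with the pyridine-fused ring on its nitrogen. C12 and C10 of compound Q trade places: C12 is on the side of O9 before the turn, C10 after the turn. C8-N7 of compound Q goes from 1.36 Å before the turn to 1.45 Å in the transition structure and to 1.36 Å after the turn. The group joined through C11-C8 of compound Q turns as well. OrbMol v2 approximates ωB97M-V/def2-TZVPD. Those are the geometries, and the energies come next. Counting starts at the starting minimum, in gas-phase electronic energy. The two paths cross a saddle point 15.3 kcal/mol above the start for compound P and a saddle point 21.0 kcal/mol above the start for compound Q. One starting conformer of each molecule was followed. The end of compound P lies at 0.8 kcal/mol against the start, which counts as level. Counted from the start, the final form of compound Q is 5.5 kcal/mol higher. The barrier of compound Q is 5.7 kcal/mol higher than that of compound P. Read that figure with the two drawings in hand. These molecules differ in more than the groups beside the axis. The piperazine of compound Q carries a sulfonyl group on its far nitrogen, and that sulfonyl group holds a benzene ring with a tert-butyl group. One transition state was computed in each molecule, and others may exist.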